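`C[N+:9](C)([CH2:5][CH3:2])[CH-:1][c:7]1ccncc1`

Which of the bonds H2-C1, H2-C2 and C5-N9 form and which break in `C[N+:9](C)([CH2:5][CH3:2])[CH-:1][c:7]1ccncc1>>[CH2:2]=[CH2:5].C[N:9](C)[CH2:1][c:7]1ccncc1`, and what stands on each side of the step?

As drawn, from left to right, this step is an alpha',beta elimination of a free ammonium ylide over five centres, the ylide carbon taking the beta hydrogen, giving an alkene and a tertiary amine.

H2-C1 forms, while H2-C2 and C5-N9 break. The single molecule on the left, `[CH3:2][CH2:5][N+:9](C)(C)[CH-:1][c:7]1ccncc1`, is neutral overall and carries two formal charges on directly bonded atoms: plus on the nitrogen N9, minus on the carbon C1. N9 bears two methyl groups and an ethyl group. In that ethyl group, C5 is the methylene carbon joined to N9, and C2 is the terminal methyl carbon that holds H2. C1 bears one hydrogen and a pyridine ring, joined through C7, the ring carbon opposite the ring nitrogen. The right side has two molecules. The first, `[CH2:2]=[CH2:5]`, is ethene, built from C2 and C5, and C2-C5 rises to a double bond. The second, `C[N:9](C)[CH2:1][c:7]1ccncc1`, is the tertiary amine, which holds the pyridine ring and both methyl groups. N9 is a neutral amine nitrogen there, and C1 is a methylene carbon bearing the former H2 and the hydrogen it held in the ylide.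

Both reaction energies are taken between the separate, relaxed molecules of the two sides, the reactant side's energy being taken off the product side's; everything here is at B3LYP-D3(BJ)/def2-SVP in the gas phase, the geometries and harmonic frequencies too; throughout this class one molecule becomes two. A correction of -3.6 kcal/mol leads from this step's reaction energy of -21.6 kcal/mol in electronic energy to -25.2 kcal/mol with zero-point energy. Every vibration keeps some energy even at absolute zero, its zero-point energy; where one molecule splits, some of its vibrations turn into translation and rotation of the two parts, which takes from the product side's zero-point energy. Across all classes, over 8,144 computed steps in which one molecule becomes two (none larger than 24 non-hydrogen atoms), the correction has a median of -3.8 kcal/mol, and four in five lie between -5.0 kcal/mol and -2.4 kcal/mol; where no class is known, take 3.8 kcal/mol off the electronic reaction energy and keep a margin of 1.4 kcal/mol. -3.4 kcal/mol is the median correction of 34 counted steps of this one class; four in five of them lie from -3.7 kcal/mol to -3.0 kcal/mol; this step lies inside that range. The reaction energy with zero-point energy of a further step of this class is estimated by its electronic reaction energy less 3.4 kcal/mol, the margin being 0.4 kcal/mol, that range's farthest reach from its median; such a margin covers the correction alone and says nothing of how accurate either reaction energy is. The coarser rule, worked on this step, gives -25.4 kcal/mol where the calculation has -25.2 kcal/mol: 0.2 kcal/mol apart, inside the coarser rule's margin of 1.4 kcal/mol. By the class's median, -21.6 kcal/mol less 3.4 kcal/mol, the estimate for this step is -25.0 kcal/mol: a gap of 0.2 kcal/mol to the computed -25.2 kcal/mol, inside the class's margin of 0.4 kcal/mol; the two estimates are equally close.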